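The forecaster saw only the two drawn reactants, the product, the bonds that change and the level and medium of the calculation; it saw no energy, no length and no bond order. The reaction is `Br[c:4]1o[cH:9][cH:7][cH:1]1.C=CC(=O)[CH:6]=[CH2:2]>>C=CC(=O)[C@@H:6]1[C@@H:9]2O[C@@:4](Br)([CH:1]=[CH:7]2)[CH2:2]1`, and partner A is `Br[c:4]1[cH:1][cH:7][cH:9]o1`, which bears C1, C4, C7 and C9, and partner B is `C=CC(=O)[CH:6]=[CH2:2]`, which bears C2 and C6. In partner A the five-membered ring carries bromine on C4, and the ring oxygen links C4 and C9. In partner B the ketone carbon is attached to C6, and C2 is the methylene end of the reacting vinyl arm. Two bonds form, C4-C2 and C9-C6. The product is an oxygen-bridged bicycle with the bromine still on C4 and the acyl group on C6.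

From these structures the forecaster reasoned toward a barrier. It reasoned that the ring of partner A would give up its cyclic stabilisation on the way, so that the climb should exceed that of an open-chain four-carbon component. It expected a further cost in free energy from joining two freely moving molecules into one. The forecaster thought that the ketone next to the reacting double bond would ease the addition only somewhat. On the geometry, the forecaster pictured two unequal forming bonds. It expected C9-C6 to be the more advanced one, since it reasoned that C9 was the open and more nucleophilic end of the ring. It expected C4-C2 to be the longer one, since the forecaster judged that the bromine on C4 would weaken that terminus and keep the partner at a distance. The forecaster thought that neither bond would be close to its final length, so the saddle point should sit midway along the path.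

The optimised saddle point, exo and with the ketone carbonyl s-cis to the reacting double bond beside it, has its reacting atoms in a ring of six atoms and shows a single imaginary frequency of 509i cm-1. At the brominated end the calculation finds a C4-C2 distance of 1.96 Å at the transition state; the forecast of 2.35 Å for C4-C2 was 0.39 Å too long. The other new bond appears with a C9-C6 distance of 2.38 Å, and here the forecast of 2.18 Å for C9-C6 was 0.20 Å too short. At the end of the path these contacts have become a C4-C2 distance of 1.56 Å at the product end of the path and a C9-C6 distance of 1.59 Å.

How far the bonding has come is a matter of bond orders, where by bond order is meant the Wiberg bond order in the IAO basis, by charge the IAO charge, at B3LYP-D3(BJ)/def2-SVP. On that measure C4-C2 has made 54% of its change in bond order at the transition state, while C9-C6 has made 31% of its change in bond order. Over both contacts, the two forming bonds have made 43% of their change in bond order on average. On the position of the saddle point, the blind forecast that the transition state would be central holds: the saddle point is central.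

The electrons move between the partners as well: partner A has given up 0.15 e of charge at the transition state. The frontier orbitals give the two possible directions, and the gap from the HOMO of partner B to the LUMO of partner A at B3LYP-D3(BJ)/def2-SVP, 6.9 eV, is larger than the gap from the HOMO of partner A to the LUMO of partner B at B3LYP-D3(BJ)/def2-SVP, 4.0 eV.

The energies come next, and barriers are counted from the separated molecules; unless something else is named they are given in free energy (low modes after Grimme, 1 atm), in the gas phase, at ωB97M-V/def2-TZVP//B3LYP-D3(BJ)/def2-SVP. The electronic part can be split by partner: the 20.8 kcal/mol of electronic energy to distort partner A, the 10.7 kcal/mol of electronic energy to distort partner B and the electronic interaction energy of -17.9 kcal/mol between them add up to the barrier of 13.6 kcal/mol in electronic energy above the separated molecules at B3LYP-D3(BJ)/def2-SVP in the gas phase. For the reaction as a whole the computed result is a reaction energy in free energy (low modes after Grimme, 1 atm) between the separate, relaxed molecules of the two sides at ωB97M-V/def2-TZVP//B3LYP-D3(BJ)/def2-SVP in the gas phase that comes to 0.0 kcal/mol. A smaller functional and basis combination yields a 28.4 kcal/mol barrier in free energy (low modes after Grimme, 1 atm) above the separated molecules at B3LYP-D3(BJ)/def2-SVP in the gas phase. The reference treatment arrives at a 32.0 kcal/mol barrier in free energy (low modes after Grimme, 1 atm) above the separated molecules at ωB97M-V/def2-TZVP//B3LYP-D3(BJ)/def2-SVP in the gas phase. The blind forecast of 29.0 kcal/mol for the barrier in free energy (low modes after Grimme, 1 atm) above the separated molecules at ωB97M-V/def2-TZVP//B3LYP-D3(BJ)/def2-SVP in the gas phase was 3.0 kcal/mol too low.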